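How do the atoms get from one side of `C#[C:7][N:1](C)C[C:4](N)=[O:6]>>C#[C:7][O:6][C@:4]1(N)C[N:1]1C` to the other, and how high is the barrier of that step?

Two bonds have to be made, N1-C4 and C7-O6, and one has to be broken, N1-C7, while C4-O6 drops to a single bond. The steps of its class are taken from two public data sets and computed anew: those in which the same pattern of bonds between the same elements forms, breaks and changes in order.

Let us take the reactant as drawn, atom by atom. N1 is a neutral nitrogen with three carbons on it: a methyl group, the ethynyl group through C7, and a methylene carbon. That methylene carbon is bonded to C4, the carbon of a primary amide, and C4 bears the amino group and the doubly bonded O6. C7 is the inner carbon of the ethynyl group, and its triple bond to the terminal carbon is drawn the same on both sides of the arrow. The methylene carbon stands between N1 and C4, so a bond joining these two atoms closes a ring of three atoms.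

At the saddle point of the step, the reacting atoms N1, C4, O6 and C7 form a ring of four atoms.

What is new in the product is that three-membered ring, made up of N1, C4 and the methylene carbon, and the link from O6 to the ethynyl group. C4 now bears four single bonds, to N1, the methylene carbon, the amino group and O6, and it is drawn as a stereocentre. N1 keeps its methyl group and has C4 where the ethynyl group stood. No hydrogen changes its place, and neither side carries a formal charge.

Both barriers are electronic energies in the gas phase, counted from the minimum at the reactant end of the path, on geometries from B3LYP-D3(BJ)/def2-SVP. At B3LYP/def2-SVP this step's barrier is 84.7 kcal/mol, at B3LYP-D3(BJ)/def2-SVP 84.6 kcal/mol: a move by -0.1 kcal/mol. Eight of ten of the 96 steps of its class computed alike show a move between -1.0 kcal/mol and +0.2 kcal/mol, with a median of -0.3 kcal/mol: this step lies inside that span. Between B3LYP/def2-SVP and B3LYP-D3(BJ)/def2-SVP the class's median move is small, -0.3 kcal/mol: on a next step of this class computed alike it is the allowance that counts: 0.7 kcal/mol around the barrier at B3LYP/def2-SVP with the median added, as in eight of ten or more of these steps. For this step the sum is 84.4 kcal/mol and the barrier at B3LYP-D3(BJ)/def2-SVP 84.6 kcal/mol: 0.2 kcal/mol apart, within the allowance; without the median added the miss is 0.1 kcal/mol; this step is itself among the 96 steps counted.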